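`Fc1ccc([C:1]#[N+:8][CH2-:9])cc1.C[C:2](C(F)F)=[O:5]`

The bonds to make and break lie among C1, C2, C9 and O5, and the drawing shows where: `Fc1ccc([C:1]#[N+:8][CH2-:9])cc1.C[C:2](C(F)F)=[O:5]>>C[C@:2]1(C(F)F)[C:1](c2ccc(F)cc2)=[N:8][CH2:9][O:5]1`.

As drawn, from left to right, this step is a 1,3-dipolar cycloaddition of a nitrile ylide to a carbonyl group.

The molecule on the left of the plus sign is the ylide, a chain of three atoms: C1, N8 and C9. A triple bond joins C1 to N8, and a single bond joins N8 to C9. N8 carries the formal positive charge, and C9, a methylene end, carries the formal negative charge. C1 bears a para-fluorophenyl ring. The second molecule is a ketone: its carbonyl carbon, C2, bears a methyl group and a difluoromethyl group, and O5 is its carbonyl oxygen.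

On the right of the arrow stands one neutral molecule, built on a five-membered ring of one oxygen, one nitrogen and three carbons. Two bonds form. C1-C2 is a new bond from the aryl-bearing carbon of the ylide to the ketone carbon, and C9-O5 is a new bond from the methylene end to the ketone oxygen. The C2-O5 double bond drops to a single bond, and that single bond is part of the ring. The carbon-nitrogen triple bond of the ylide appears in the ring as an imine double bond. The two formal charges of the ylide are absent from the product. C2 is a stereocentre in the product, drawn as one configuration, whereas the flat drawing of the ketone has no stereocentre.

In this class two molecules become one; for both reaction energies the reactant side's energy is taken off the product side's: a difference between the separate, relaxed molecules of the two sides; the level is B3LYP-D3(BJ)/def2-SVP in the gas phase, for geometries and harmonic frequencies too. In electronic energy the reaction energy is -58.5 kcal/mol, with zero-point energy -52.9 kcal/mol: this step's correction comes to +5.6 kcal/mol. Every vibration keeps some energy even at absolute zero, its zero-point energy; one molecule made from two has more vibrations than the two had together. For the 22,029 computed steps of whatever class in which two molecules become one, the largest with 28 non-hydrogen atoms, around a median of +4.5 kcal/mol, four in five of the corrections lie from +3.4 kcal/mol to +5.6 kcal/mol; so a step of no known class is estimated by its electronic reaction energy plus 4.5 kcal/mol, with 1.1 kcal/mol as the margin. That count is mostly of cycloadditions, though, and a whole class of any kind can lie outside its margin. The 51 steps counted for this class have their median correction at +6.0 kcal/mol, and four in five of the corrections lie between +5.6 kcal/mol and +6.6 kcal/mol; this step's own correction lies at the lower end of that range. The class's rule gives a further step's reaction energy with zero-point energy as its electronic reaction energy plus 6.0 kcal/mol, give or take 0.6 kcal/mol, that range's farthest reach from its median; the two margins come from how far the corrections scatter; the error of the level itself is in neither. The coarser rule, worked on this step, gives -54.0 kcal/mol where the calculation has -52.9 kcal/mol: 1.1 kcal/mol apart, inside the coarser rule's margin of 1.1 kcal/mol. The class's rule, worked likewise: -58.5 kcal/mol plus 6.0 kcal/mol gives -52.5 kcal/mol, 0.4 kcal/mol from the computed -52.9 kcal/mol, inside the class's margin of 0.6 kcal/mol; the nearer estimate is the class's.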